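`[CH3:9][OH:1].COC[C:7](C(C)C)=[O:8]`

How far along its path does the saddle point of the step below lie, and where does that place the step among others of its class?

Read off the structures as drawn, the carbonyl carbon C7 of the ketone `COC[C:7](C(C)C)=[O:8]` bears two carbon groups beside O8: a methoxymethyl group and an isopropyl group. The methoxymethyl group joins C7 through a methylene carbon, and that methylene carbon carries the ether oxygen with its methyl group. The isopropyl group joins C7 through a methine carbon, and that methine carbon carries two methyl groups. The other partner is methanol, `[CH3:9][OH:1]`. Its carbon C9 bears three hydrogens, H9 among them, beside O1, and O1 bears H1 beside C9. The whole reaction as drawn is `[CH3:9][OH:1].COC[C:7](C(C)C)=[O:8]>>[CH2:9]=[O:1].COC[C@@H:7](C(C)C)[OH:8]`.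

The step drawn here, read from left to right, is an uncatalysed transfer of two hydrogens from an alcohol to a carbonyl group.

In this step H9 goes from C9 to C7, and H1 goes from O1 to O8. H9-C7 forms at the carbonyl carbon, and H1-O8 forms at the carbonyl oxygen. H9-C9 breaks at the methyl carbon of methanol, and O1-H1 breaks at its hydroxyl group. C9-O1 rises to a double bond, and C7-O8 drops to a single bond. Methanol becomes formaldehyde, `[CH2:9]=[O:1]`, in which C9 is a methylene end. The ketone becomes the secondary alcohol `COC[C@H:7]([OH:8])C(C)C`. Counting neighbours, C7 goes from three attached atoms to four, and C9 goes from four to three. O8 goes from one attached atom to two, and O1 goes from two to one. In the alcohol, C7 bears four different groups: the former H9, the hydroxyl group made of O8 and the former H1, the methoxymethyl group and the isopropyl group. The product is drawn as one configuration at that centre. The methoxymethyl and isopropyl groups stay on C7 from left to right, and the bonds inside them stand unchanged in the drawing.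

Counted from the complex of the two partners, the energies are electronic, at B3LYP-D3(BJ)/def2-SVP in the gas phase; how far a bond has come is measured by the share made of its change in Wiberg bond order from end to end of the path. 31.8 kcal/mol up to the saddle point, +9.4 kcal/mol from end to end of the path. At the saddle point H9-C7 measures 1.34 Å (bond order 0.45), H1-O8 measures 1.16 Å (bond order 0.48), H9-C9 measures 1.34 Å (bond order 0.48) and O1-H1 measures 1.23 Å (bond order 0.40). There the four forming and breaking bonds have come 52% of their way on the mean; in its class, 93 steps computed alike, the median is 51% and eight of ten lie between 48% and 53%: this step lies at the upper edge of that span, within a point of its end. Of these steps the half with a reaction energy of +5.8 kcal/mol or under has its saddle points at a median of 50%, the other half at 52%: in this class the bonds have come less far at the saddle points of the less uphill steps; this step is of the more uphill half. Taken class by class, 154 classes computed alike: the classes' saddle points lie at a median of 26% in the third with the most downhill median reaction energies (-108.0 kcal/mol to -35.0 kcal/mol), 39% in the middle third, 51% in the third at the uphill end (-10.0 kcal/mol to +38.3 kcal/mol); this step's class, at +5.8 kcal/mol, belongs to the last third; for related steps textbooks know this direction, the more downhill the earlier the saddle point, as the Hammond postulate. A next step of this step's class has 3 points to allow for around the class's median: eight of ten or more of its steps keep within that; less far the less uphill that next step is.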